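`C[N+:3]([B-:7](F)(F)[CH2:8][C:9](c1c(F)c(F)c(F)c(F)c1F)=[CH2:1])=[CH2:6]>>C[N:3]([B:7](F)F)[CH2:6][CH2:1][C:9](c1c(F)c(F)c(F)c(F)c1F)=[CH2:8]`

`C[N+:3]([B-:7](F)(F)[CH2:8][C:9](C(F)(F)F)=[CH2:1])=[CH2:6]>>C[N:3]([B:7](F)F)[CH2:6][CH2:1][C:9](C(F)(F)F)=[CH2:8]`

Taken from left to right as drawn, each of the two reactions is a transfer of the allyl group from boron to the imine carbon within the adduct of an allylborane with an imine, over a ring of six, giving an aminoborane.

The single change between the two structures is the group on C9: pentafluorophenyl in the pentafluorophenyl member, trifluoromethyl in the trifluoromethyl member. On the left-hand side of each reaction stands one molecule with two formal charges, positive on N3 and negative on B7. N3 carries a methyl group, a double bond to the methylene carbon C6 and a single bond to B7. B7 carries two fluorine atoms and the methylene carbon C8; C8 is bonded to C9, and C9 has a double bond to the methylene carbon C1. On the right-hand side stands one molecule with no formal charges, an aminoborane in which N3 carries the methyl group, C6 and B7 with its two fluorine atoms. In both members the right-hand side has the new bond C1-C6, and the bond C8-B7 is gone. C9-C8 rises to a double bond, C1-C9 drops to a single bond, and N3-C6 drops to a single bond. The varied group is bonded directly to C9 on each side, and C9 is an atom whose bonds change. C1 and C8, the atoms of the new bond and of the lost bond, are the neighbours of C9 in the chain; C6 and B7 lie one bond beyond them.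

For both members the reaction energy is taken between the reactant and the product, each at its lowest located minimum, right-hand side less left-hand side; a difference of 1.0 kcal/mol or less is too close to call; above that, the lower reaction energy is the more negative or less positive one; reactants and products keep the structures optimised at B3LYP-D3(BJ)/def2-SVP, where their harmonic frequencies are computed as well; only the kind of energy changes; level and medium stay B3LYP-D3(BJ)/def2-SVP and the gas phase; in the free energies the temperature is 298.15 K and each molecule is an ideal gas at 1 atm. The pentafluorophenyl member's reaction energy in electronic energy amounts to -23.8 kcal/mol, the trifluoromethyl member's to -21.6 kcal/mol; the two differ by 2.2 kcal/mol, with the pentafluorophenyl member the lower. In free energy, -21.6 kcal/mol is computed as the reaction energy of the pentafluorophenyl member, -20.5 kcal/mol as that of the trifluoromethyl member; the two differ by 1.1 kcal/mol, with the pentafluorophenyl member the lower. Subtracting the pentafluorophenyl member's reaction energy from the trifluoromethyl member's gives the energy of a formal exchange: the trifluoromethyl member's reaction forwards, the pentafluorophenyl member's backwards. On going from electronic energy to free energy the reaction energy of the pentafluorophenyl member shifts by +2.2 kcal/mol, the one of the trifluoromethyl member by +1.1 kcal/mol; that takes the difference from +2.2 kcal/mol to +1.1 kcal/mol: a change of 1.1 kcal/mol. The count for this class covers 182 pairs built from 134 reactions: this change of the kind of energy shifts a reaction energy by 1.7 kcal/mol and the difference within a pair by 0.5 kcal/mol, median sizes; in eight pairs out of ten the difference changes by at most 0.9 kcal/mol; ranking is possible in electronic energy for 102 pairs: in free energy the ranking comes out the same in 87, opposite in none, too close to call in 15; this pair is one of the pairs counted for the class. If a further pair from the class is to be judged, estimate the difference in free energy by the one in electronic energy; eight times out of ten the two lie within 0.9 kcal/mol; in 87 of the 102 ranked pairs the lower member stays the same; one reaction energy alone shifts by 1.7 kcal/mol in the median, at least double the 0.5 kcal/mol of a difference; the 0.9 kcal/mol reflects how the differences scatter, not how accurate the harmonic treatment is. Carried over unchanged, this pair's difference would be off by 1.1 kcal/mol, outside the 0.9 kcal/mol allowed; the pentafluorophenyl member stays the lower member, in electronic energy and in free energy.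

How often such an estimate holds was counted on some computed cases of the class; for further cases it may hold less often.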